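`COc1ccc2c(c1)c(OC(C)C)[c:9]([C:5](=[O:1])[NH:6][c:4]1n[nH]n[n:3]1)[nH:2]2`

We begin at the board with two ring systems, an indole and a tetrazole. C9 of the indole carries the carbonyl carbon C5, and N6 ties C5 to C4 of the tetrazole, giving an amide bridge between the rings. The indole also bears an isopropoxy group on the carbon beside C9 and a methoxy group on its benzene ring.

`COc1ccc2c(c1)c(OC(C)C)[c:9]([C:5](=[O:1])[NH:6][c:4]1n[nH]n[n:3]1)[nH:2]2`

We mark C5-N6 as the moving part. The step is a turn about the bond from carbon to nitrogen of an N-aryl amide. H6 sits on N6, H2 sits on the indole nitrogen N2, and N3 belongs to the tetrazole. The source of the structures and energies is a neural network potential, OrbMol v2.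

The forecaster read the start as the usual secondary amide arrangement, with C4 beside O1 and H6 pointing away, braced twice by H6 reaching the isopropoxy oxygen and O1 sitting near H2. Its one weakness, in the forecaster's view, was a tetrazole nitrogen forced to face O1, an electrostatic cost that partly offset the usual preference for this form. For the end form, the forecaster weighed crowding, dipole alignment and the lost contact between H6 and the ether oxygen against a new hydrogen bond from H2 to N3 and the loss of the repulsion at O1, and judged that form only modestly uphill. The barrier was placed below that of a simple amide, with the electron-poor tetrazole drawing on the lone pair of N6 and the indole donating into the carbonyl. At the saddle, the forecaster reasoned, that lone pair could still conjugate with the tetrazole, which softened the loss further. The axis was then expected to lengthen at the saddle as amide resonance was lost.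

We now write the calculation beside that forecast. Counting starts at the starting minimum, with gas-phase electronic energy. Turning the amide costs a barrier of 6.0 kcal/mol. One starting conformer stands behind the barrier. The guess for the barrier, 13.5 kcal/mol, proved 7.5 kcal/mol too high. The end lies 1.3 kcal/mol below the start. The guess of 3.5 kcal/mol for the end minus the start came out 4.8 kcal/mol too high. We also note a return barrier of 7.3 kcal/mol. The potential was trained to match ωB97M-V/def2-TZVPD.

Next we follow the axis. C5-N6 is 1.47 Å at the top of the barrier, against 1.40 Å in the starting form and 1.41 Å in the final form. The forecast of 1.44 Å for the axis at the transition state proved 0.03 Å too short. The angle sum at N6 goes from 353° in the starting form to about 335° at the top of the barrier and to 359° in the final form. C5-O1 is 1.21 Å in the starting form, 1.20 Å at the top of the barrier and 1.22 Å in the final form. In the starting form C5-C9 is 1.47 Å, at the top of the barrier 1.44 Å, in the final form 1.46 Å.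

Then we sketch the motion around N6. In the starting form the torsion O1-C5-N6-H6 is about 150°, at the top of the barrier 68°, in the final form about 5°. The torsion angle O1-C5-N6-C4 reads -57° at the top of the barrier, against about 0° in the starting form and about -160° in the final form. At the top of the barrier both groups on N6 lean toward O1, one on each face of the carbonyl plane. N6-C4 turns as well on the way. The side of O1 is held by C4 in the starting form and by H6 in the final form.

Finally we look from the indole across to the tetrazole. The distance H2···N3 goes from 4.7 Å through 3.7 Å at the top of the barrier to 1.9 Å. The twist about C9-C5 (zero when flat) moves from about 15° through about 0° at the top of the barrier to about 0°. Only one of the two ways over the top was calculated.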